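How high is the barrier when a tertiary amide turns about its carbon-nitrogen bond? Begin with the drawings, and take compound P, `c1(-c2c(Cl)cc(Cl)cc2)c(c(nc2c1C(=O)N(C2)C[C:3](=[O:1])[N:2]([CH2:4]CC)[CH3:5])C)CN`, beside compound Q, `c12c(OCCc3ccccc-23)[c:12]([C:9](=[O:10])[N:7]([CH2:8]c2ccccc2)[CH3:6])[n:11]c2c1cccc2`. Each shows a rotation about the carbon-nitrogen bond of a tertiary amide. In compound P the axis is C3-N2. N2 carries the methyl carbon C5 and C4, the first carbon of a propyl chain, while C3 carries O1 and a methylene group that leads to the nitrogen of a lactam ring. That ring is fused to a pyridine bearing a methyl group, an aminomethyl group and a dichlorophenyl group. In compound Q the axis is C9-N7. N7 carries the methyl carbon C6 and C8, the methylene of a benzyl group, and C9 carries O10. At the nitrogen, then, the pattern repeats: a methyl carbon and a methylene carbon on each amide. The difference lies on the carbonyl carbon, which holds a methylene group in compound P and the aromatic carbon C12 in compound Q. C12 belongs to a quinoline, stands next to the ring nitrogen N11, and has a neighbouring ring carbon that holds the ether oxygen of a further fused ring. OrbMol v2 (a neural network potential) gave both geometries and energies. Take compound P first, and watch which nitrogen substituent keeps company with the carbonyl oxygen. The side of O1 of compound P is held by C4 in the form it leaves and by C5 in the form it reaches. C3-N2 of compound P goes from 1.36 Å in the form it leaves to 1.43 Å at the transition state and to 1.36 Å in the form it reaches. The measure is gas-phase electronic energy, from the starting minimum. The profile gives a climb of 16.9 kcal/mol to the saddle point for compound P. Each barrier comes from one starting conformer only. The end of compound P lies at 0.4 kcal/mol against the start, which counts as level. Now turn to the second drawing and follow the same pair of substituents. The side of O10 of compound Q is held by C6 in the form it leaves and by C8 in the form it reaches. In the form it leaves the dihedral angle O10-C9-N7-C6 of compound Q is about 0°, at the saddle point 55°, in the form it reaches about 170°. In the form it leaves the torsion O10-C9-N7-C8 of compound Q is about 175°, at the saddle point -73°, in the form it reaches about 5°. At the transition state C6 and C8 of compound Q straddle the carbonyl plane and lean toward O10. At the transition state C9-N7 of compound Q comes to 1.44 Å; it is 1.35 Å in the form it leaves and 1.36 Å in the form it reaches. C9-O10 of compound Q moves from 1.22 Å through 1.20 Å in the transition structure to 1.22 Å. The total of the bond angles around N7 of compound Q is 360° in the form it leaves, about 335° in the transition state and 359° in the form it reaches. The group joined through C9-C12 of compound Q turns as well: the departure from flat about C9-C12 of compound Q reads about 50° at the transition state, against about 65° in the form it leaves and about 90° in the form it reaches. The profile here gives a 22.3 kcal/mol barrier for compound Q and 18.7 kcal/mol for the reverse step of compound Q. The end of compound Q lies 3.6 kcal/mol above the start. From compound P to compound Q the barrier goes up by 5.4 kcal/mol. Now set that gap beside the drawings once again. The molecules differ in more than the groups next to the axis. Keep the lactam side and the quinoline side in view as you read it. A single saddle point was found for each molecule, and others may exist. One last note concerns where these energies come from. The potential mimics ωB97M-V with def2-TZVPD.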